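I start with the rings of `COc1cc2c[c:7]([NH:6][C:2](/[CH:4]=[CH:5]/c3ccc(F)cc3)=[O:8])c(=[O:3])oc2cc1O`, case A. A benzene ring is fused along an edge to a lactone ring. The benzene ring carries a methoxy group and a hydroxyl group. C7 belongs to the lactone ring and sits beside the ring carbonyl carbon that holds O3. C7 is bonded to N6. N6 bears H6 and the acyl carbon C2. C2 holds O8 and leads through the alkene C4-C5 to a fluorophenyl ring.

Now I turn to `Cc1on[c:15](C)[c:12]1[C:10](=[O:9])[NH:13][c:14]1c(N2CCC(Cc3ccccc3)CC2)c(=O)c1=O`, case B. Its first ring is an isoxazole with a pair of methyl groups, one of them on C15. C12 of that ring is bonded to the acyl carbon C10, which holds O9. C10 is bonded to N13, and N13 bears H13 and C14. C14 belongs to a cyclobutenedione ring. The neighbouring ring carbon carries a piperidine through its nitrogen, and the far end of the piperidine carries a benzyl group.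

Each shows a rotation around the bond from carbon to nitrogen in an amide.

Here is what I see in common. Each axis joins a carbonyl carbon to a nitrogen that holds a hydrogen and a ring carbon. Here is what differs. In case A the acyl carbon carries an alkene chain, while in case B it sits directly on the isoxazole. In case A the nitrogen reaches a lactone ring, while in case B it reaches a cyclobutenedione.

The source of the energies and geometries is OrbMol v2 (a neural network potential).

I follow case A through its turn. At the outset C7 of case A stands on the side of O8, and at the finish H6 does. At the top C7 and H6 of case A straddle the carbonyl plane and lean toward O8. The torsion O8-C2-N6-H6 of case A reads 59° at the top, against about 180° at the outset and about -10° at the finish. The torsion angle O8-C2-N6-C7 of case A reads -66° at the top, against about 0° at the outset and about -165° at the finish. C7-N6 of case A turns as well on the way.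

Now I read the lengths and angles. At the outset C2-N6 of case A is 1.37 Å, at the top 1.47 Å, at the finish 1.38 Å. At the top the angle sum at N6 of case A comes to about 335°; it is 360° at the outset and 355° at the finish. At the outset C2-O8 of case A is 1.22 Å, at the top 1.20 Å, at the finish 1.21 Å. C2-C4 of case A moves from 1.48 Å through 1.47 Å at the top to 1.48 Å. At the outset H6···O3 of case A is 2.2 Å, at the top 3.7 Å, at the finish 3.3 Å. At the top the departure from flat about C2-C4 of case A comes to about 10°; it is about 0° at the outset and about 0° at the finish.

I need a zero before any energy.

Gas-phase electronic energy is meant, counted from the starting form.

I arrive at a saddle point 19.7 kcal/mol above the start for case A.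

One starting conformer of each molecule was followed.

Counted from the start, the final form of case A is 9.0 kcal/mol higher. That leaves a return barrier of case A of 10.7 kcal/mol.

OrbMol v2 imitates ωB97M-V/def2-TZVPD.

Case B gets the same walk. At the outset C14 of case B stands on the side of O9, and at the finish H13 does. At the top C14 and H13 of case B straddle the carbonyl plane and lean toward O9. At the outset the torsion angle O9-C10-N13-H13 of case B is about -160°, at the top 79°, at the finish about 5°. At the top the torsion O9-C10-N13-C14 of case B comes to -58°; it is about -10° at the outset and about -150° at the finish. N13-C14 of case B turns as well on the way. The group joined through C12-C10 of case B turns as well.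

I go through its geometry in the same order. At the outset C10-N13 of case B is 1.38 Å, at the top 1.46 Å, at the finish 1.39 Å. The sum of the three bond angles at N13 of case B goes from 355° at the outset to about 345° at the top and to 354° at the finish. C10-O9 of case B goes from 1.22 Å at the outset to 1.20 Å at the top and to 1.21 Å at the finish. At the outset the departure from flat about C12-C10 of case B is about 5°, at the top about 10°, at the finish about 45°.

The energies come last, and I write down a barrier of 14.6 kcal/mol for case B. The step of case B ends 3.6 kcal/mol above its start. I also note a barrier of 11.0 kcal/mol for the way back of case B.

A single way over the top was located in each molecule, and others may exist.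

I set the pair side by side.

Case A has the higher barrier, 5.1 kcal/mol above that of case B.

I look back at the drawings, with a lactone and an alkene chain in one, and an isoxazole and a cyclobutenedione in the other.

These are different molecules, so a gap in barrier need not come from the axis alone.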